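Which bonds have to be made and broken in `O=C1CC[N+:2](=[CH2:5])[N-:1]1.CO[C:3]#[C:6]C>>CO[C:3]1=[C:6](C)[CH2:5][N:2]2CCC(=O)[N:1]21`, and what does the barrier of this step read in two kinds of calculation?

Two bonds have to be made, C5-C6 and N1-C3, and no pair of bonded atoms comes apart: C5-N2 drops to a single bond and C6-C3 drops to a double bond. The step drawn here, read from left to right, is a 1,3-dipolar cycloaddition of an azomethine imine to an alkyne. The azomethine imine `[CH2:5]=[N+:2]1CCC(=O)[N-:1]1` is a five-membered ring of N1, N2, two methylene carbons and a carbonyl carbon. N2 carries the positive charge and holds the exocyclic methylene carbon C5 by a double bond, while N1 carries the negative charge and is bonded to the carbonyl carbon. In the alkyne `C[C:6]#[C:3]OC`, C3 bears a methoxy group and C6 a methyl group. The product `CO[C:3]1=[C:6](C)[CH2:5][N:2]2CCC(=O)[N:1]12` has a new five-membered ring of N1, N2, C5, C6 and C3, which shares both nitrogens with the starting ring. In it, C3 bears the methoxy group and N1, C6 bears the methyl group and C5, C5 is a methylene carbon between N2 and C6, and both nitrogens are neutral.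

Both barriers are electronic energies in the gas phase, counted from the separated molecules, on geometries from B3LYP-D3(BJ)/def2-SVP. This step's barrier reads 10.7 kcal/mol at B3LYP/def2-SVP and 2.5 kcal/mol at B3LYP-D3(BJ)/def2-SVP, a move by -8.2 kcal/mol. The 392 steps of its class computed alike show -8.6 kcal/mol in the median for that change, eight of ten between -10.1 kcal/mol and -7.3 kcal/mol: this step lies inside that span. The barrier at B3LYP-D3(BJ)/def2-SVP of a next step computed alike is estimated by its barrier at B3LYP/def2-SVP with the class's median added, give or take 1.5 kcal/mol: in eight of ten cases or more a counted step stayed within the allowance. With nothing added this step's barriers at B3LYP/def2-SVP and at B3LYP-D3(BJ)/def2-SVP lie 8.2 kcal/mol apart; the sum with the median is 2.1 kcal/mol, 0.4 kcal/mol the distance left: within the allowance. This step is itself among the 392 steps counted.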